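In `CC[C@@:8]1(c2cccc(Cl)c2)[CH2:5][C:7](=O)[O:9]1>>CC[C:8](c1cccc(Cl)c1)=[CH2:5].O=[C:7]=[O:9]` the bonds to be broken are C5-C7 and C8-O9. As drawn, from left to right, this step is a loss of carbon dioxide from a beta-lactone ([2+2] cycloreversion to an alkene). The reactant `CC[C@@:8]1(c2cccc(Cl)c2)[CH2:5][C:7](=O)[O:9]1` contains a four-membered ring of C8, C5, C7 and O9. C7 is the carbonyl carbon of the lactone: it bears an exocyclic oxygen by a double bond and is singly bonded to the ring oxygen O9 and to the methylene carbon C5. C8 closes the ring through its bonds to O9 and C5, and it also carries an ethyl group and a phenyl ring with chlorine meta to the point of attachment. These four different substituents make C8 a stereocentre, drawn with a defined configuration. The product side consists of two separate molecules. One is the alkene `[CH2:5]=[C:8](CC)c1cccc(Cl)c1`, in which C5 is a terminal methylene carbon and C8 bears the ethyl and aryl groups and is no stereocentre. The other is carbon dioxide, `O=[C:7]=[O:9]`, whose central carbon C7 bears two oxygens by double bonds, one of them O9. No bond joins a pair of atoms that are unbonded in the reactant. C5-C8 rises to a double bond. O9-C7 rises to a double bond. By reaction energy is meant the difference between the separate, relaxed molecules of the two sides; the energies are electronic, in the gas phase; one set of geometries, optimised at B3LYP-D3(BJ)/def2-SVP, serves both levels. The reaction energy of this step is -7.4 kcal/mol at B3LYP-D3(BJ)/def2-SVP, -13.4 kcal/mol at B3LYP-D3(BJ)/def2-TZVP: a shift of -6.0 kcal/mol. Over 172 counted steps of this class, shifts run from -6.7 kcal/mol to -5.1 kcal/mol in eight cases of ten, with a median of -6.0 kcal/mol; among those counted, this step lies inside that span. As to a further step of the class, its reaction energy at B3LYP-D3(BJ)/def2-SVP less 6.0 kcal/mol stands for the one at B3LYP-D3(BJ)/def2-TZVP, give or take 0.9 kcal/mol (how far the span above reaches from its median); the margin tells how well the one level can stand in for the other in this class, not how accurate either is. Worked on this step, -7.4 kcal/mol less 6.0 kcal/mol makes -13.4 kcal/mol: the value at B3LYP-D3(BJ)/def2-TZVP, to the tenth.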